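`CC(C)(C)[S@:2](=[O:5])[S:8][CH2:6]c1cc(F)cc(F)c1`

The question is what happens to the barrier and the transition state of this elimination when the group on C6 is changed from 3,5-difluorophenyl to methoxymethyl.

The step as drawn for the 3,5-difluorophenyl member is `CC(C)(C)[S@:2](=[O:5])[S:8][CH2:6]c1cc(F)cc(F)c1>>CC(C)(C)[S:2][OH:5].Fc1cc(F)cc([CH:6]=[S:8])c1`. Here a ring carbon is bonded directly to C6, with fluorine atoms at the two meta positions of the ring. The reactant of the methoxymethyl member is `COC[CH2:6][S:8][S@@:2](=[O:5])C(C)(C)C`, and its C6 carries a methylene group that leads on to the ether oxygen. In each member C6 also carries S8 and H6, while S8 is bonded to S2, which bears O5 and a tert-butyl group. The changed group thus sits directly on an atom that loses a bond. H6 moves from C6 to O5: H6-O5 forms, H6-C6 breaks and S8-S2 breaks. C6-S8 rises to a double bond and S2-O5 drops to a single bond. Two molecules leave the step, one holding S2, O5 and H6, the other C6 and S8 with the changed group. The reacting atoms form a ring of five atoms at the transition state.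

From the structures, the forecaster reasoned that the aryl ring would spread a negative charge developing on C6. It expected the ring to conjugate with the forming carbon-sulfur double bond. The two fluorine atoms should pull electron density and make H6 easier to transfer. The forecaster judged the ether oxygen too remote to conjugate with that double bond. It expected the 3,5-difluorophenyl member to have the lower barrier. It also guessed a size for the gap between the two barriers.

Unless something else is named, barriers are counted from the reactant at its lowest located minimum and given in electronic energy, in the gas phase, at ωB97M-V/def2-TZVP//B3LYP-D3(BJ)/def2-SVP. The blind forecast that the 3,5-difluorophenyl member would have the lower barrier holds: the barrier in electronic energy above the reactant at its lowest located minimum at ωB97M-V/def2-TZVP//B3LYP-D3(BJ)/def2-SVP in the gas phase for the 3,5-difluorophenyl member, 23.9 kcal/mol, is lower than that for the methoxymethyl member, 29.3 kcal/mol. On the size of the difference, the blind forecast of 3.5 kcal/mol for the gap by which the 3,5-difluorophenyl member would lie below the other, both barriers taken in electronic energy above the reactant at its lowest located minimum at ωB97M-V/def2-TZVP//B3LYP-D3(BJ)/def2-SVP in the gas phase, came out 1.9 kcal/mol too small, which counts as a hit. Stated from member to member, the barrier in electronic energy above the reactant at its lowest located minimum at ωB97M-V/def2-TZVP//B3LYP-D3(BJ)/def2-SVP in the gas phase of the methoxymethyl member lies 5.4 kcal/mol above that of the 3,5-difluorophenyl member.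

Next come the two transition states. Bond orders are Wiberg bond orders in the IAO basis and charges are IAO charges, at B3LYP-D3(BJ)/def2-SVP. For their place on the path, the transition state is central in both members. The changed group stands on C6, and the bonds to ask about next are those that H6 leaves and makes. H6-C6 and H6-O5 are about equally far along at the transition state of the 3,5-difluorophenyl member, and at the transition state of the methoxymethyl member, H6-C6 and H6-O5 are about equally far along. Side by side, the two members are about the same in the share of its change in bond order that H6-O5 has made, the share of its change in bond order that H6-C6 has made, the charge on H6, the charge on C6, the charge on S8 and the charge on O5, all at the transition state.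

The remaining breaking bond is S8-S2: the share of its change in bond order that S8-S2 has made at the transition state of the 3,5-difluorophenyl member, 45%, is smaller than that at the transition state of the methoxymethyl member, 51%. Looking at where the step ends, the reaction energy in electronic energy between the separate, relaxed molecules of the two sides at ωB97M-V/def2-TZVP//B3LYP-D3(BJ)/def2-SVP in the gas phase for the methoxymethyl member, 24.1 kcal/mol, is higher than that for the 3,5-difluorophenyl member, 19.6 kcal/mol. Now to S2, which bears O5 and the tert-butyl group: the charge on S2 at the transition state of the methoxymethyl member, 0.62 e, is more negative than that at the transition state of the 3,5-difluorophenyl member, 0.67 e.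

Does the charge on S2 go along with the barrier in this pair?

In this pair the lower barrier in electronic energy above the reactant at its lowest located minimum at ωB97M-V/def2-TZVP//B3LYP-D3(BJ)/def2-SVP in the gas phase goes with the more positive charge on S2 at the transition state.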